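How high is the barrier when the amide of this substituted thiophene turns about its central bond? The drawing is the place to begin: `CCOC(=O)c1s[c:5]([NH:6][C:1](/[C:3](C#N)=N/Nc2ccccc2)=[O:4])c(C#N)c1C`. A neural network potential named OrbMol v2 provided the geometries and energies. The thiophene ring holds the amide nitrogen N6 at C5, a carbon bonded to the ring sulfur. The ring carbon beside C5 carries a cyano group, the next carbon carries a methyl group, and the carbon after that, also bonded to sulfur, carries an ethyl ester. The step is a rotation about the carbon-nitrogen bond of an N-aryl amide. The moving bond is C1-N6. On its carbon end sit O4, doubly bonded to C1, and C3, which bears another cyano group and a hydrazone arm: C3 is doubly bonded to a nitrogen, that nitrogen is bonded to a second nitrogen carrying hydrogen, and a phenyl ring ends the chain. On its nitrogen end sit the ring carbon C5 and the hydrogen H6.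

The drawing leaves several questions open. Which neighbour of N6 stands on the side of O4 at each end of the turn? How far do the torsions run? Does C1-N6 stretch at the top, and does N6 fold out of the plane of its neighbours? Do the other bonds at C1 respond? Does the path end at the level where it began?

The shape comes first. The side of O4 is held by C5 in the starting form and by H6 in the final form. The torsion angle O4-C1-N6-C5 moves from about 0° in the starting form to -68° at the top of the barrier and to about -155° in the final form. At the top of the barrier the torsion O4-C1-N6-H6 comes to 73°; it is about 180° in the starting form and about 10° in the final form. At the top of the barrier C5 and H6 straddle the carbonyl plane and lean toward O4. C1-N6 measures 1.45 Å at the top of the barrier, against 1.38 Å in the starting form and 1.39 Å in the final form. At the top of the barrier the total of the bond angles around N6 comes to about 350°; it is 360° in the starting form and 359° in the final form. Just one of the two ways over the top was computed. In the starting form C1-O4 is 1.21 Å, at the top of the barrier 1.20 Å, in the final form 1.21 Å. In the starting form C1-C3 is 1.49 Å, at the top of the barrier 1.47 Å, in the final form 1.49 Å.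

The energies follow. Gas-phase electronic energy is meant, counted from the first minimum. Turning the amide takes a climb of 16.0 kcal/mol to the saddle point. The path was traced from one starting conformer. The end lies 7.7 kcal/mol above the start, and the profile closes with 8.3 kcal/mol for the reverse step. OrbMol v2 approximates ωB97M-V with def2-TZVPD.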